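`C[S@:2](=[O:1])[C@@:4](C)(CC1CCC1)[CH3:5]`

A: Start with the drawing. S2 carries a methyl group and O1, and its third bond runs to C4. C4 bears a methyl group, a cyclobutylmethyl group and C5, a methyl carbon that holds H5. The cyclobutane ring has four carbons and stands one carbon away from C4.

B: Then write the step out.

A: `C[S@:2](=[O:1])[C@@:4](C)(CC1CCC1)[CH3:5]>>C[S:2][OH:1].C[C:4](CC1CCC1)=[CH2:5]`

B: What kind of step is that?

A: The step drawn here, read from left to right, is a sulfoxide syn elimination.

B: Which bonds change?

A: H5-O1 forms, H5-C5 breaks and C4-S2 breaks, while C5-C4 rises to a double bond and S2-O1 drops to a single bond.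

B: How high should the barrier be from the structures alone?

A: The forecaster reasoned that three carbon groups on C4 would weaken the C4-S2 bond. It expected C4 to flatten toward an alkene carbon, and that flattening should ease the loss of sulfur. It reasoned that O1 could reach H5 at no extra penalty. The forecaster expected a barrier below that of a simple alkyl sulfoxide.

B: And the energy of the whole step?

A: The forecaster judged the exchange of a carbon-sulfur and a carbon-hydrogen bond for an oxygen-hydrogen bond and a carbon-carbon pi bond to be close to balanced. It expected a slightly uphill reaction.

B: Now the calculation. What is the convention?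

A: The setting, unless another is named: electronic energy, ωB97M-V/def2-TZVP//B3LYP-D3(BJ)/def2-SVP, the gas phase, with a barrier measured from the reactant at its lowest located minimum. On that footing the calculation gives a barrier of 34.7 kcal/mol at ωB97M-V/def2-TZVP//B3LYP-D3(BJ)/def2-SVP in the gas phase, in electronic energy, above the reactant at its lowest located minimum.

B: So the forecast of the climb?

A: The blind forecast of 26.0 kcal/mol for the barrier in electronic energy above the reactant at its lowest located minimum at ωB97M-V/def2-TZVP//B3LYP-D3(BJ)/def2-SVP in the gas phase was 8.7 kcal/mol too low.

B: Take the kinds of energy in turn.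

A: Adding the vibrational zero point yields a barrier of 30.9 kcal/mol at ωB97M-V/def2-TZVP//B3LYP-D3(BJ)/def2-SVP in the gas phase, in electronic energy with zero-point energy, above the reactant at its lowest located minimum. Next comes a barrier of 30.9 kcal/mol at ωB97M-V/def2-TZVP//B3LYP-D3(BJ)/def2-SVP in the gas phase, in enthalpy, above the reactant at its lowest located minimum. The harmonic treatment then has a barrier of 30.4 kcal/mol at ωB97M-V/def2-TZVP//B3LYP-D3(BJ)/def2-SVP in the gas phase, in free energy (harmonic, 1 atm), above the reactant at its lowest located minimum. The low-mode treatment has a barrier of 30.6 kcal/mol at ωB97M-V/def2-TZVP//B3LYP-D3(BJ)/def2-SVP in the gas phase, in free energy (low modes after Grimme, 1 atm), above the reactant at its lowest located minimum.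

B: And the standard state?

A: For a free energy of dissolved species, the standard state is the reference concentration at which each species is counted. The harmonic form on that basis has a barrier of 30.4 kcal/mol at ωB97M-V/def2-TZVP//B3LYP-D3(BJ)/def2-SVP in the gas phase, in free energy (harmonic, 1 M), above the reactant at its lowest located minimum. The low-mode form on that basis has a barrier of 30.6 kcal/mol at ωB97M-V/def2-TZVP//B3LYP-D3(BJ)/def2-SVP in the gas phase, in free energy (low modes after Grimme, 1 M), above the reactant at its lowest located minimum.

B: Where does the step lead?

A: The path ends with an 11.4 kcal/mol reaction energy at ωB97M-V/def2-TZVP//B3LYP-D3(BJ)/def2-SVP in the gas phase, in electronic energy, between the minima at the two ends of the path. It also shows a 2.8 kcal/mol reaction energy at B3LYP-D3(BJ)/def2-SVP in the gas phase, in electronic energy, between the minima at the two ends of the path. The two sides have an 18.4 kcal/mol reaction energy at ωB97M-V/def2-TZVP//B3LYP-D3(BJ)/def2-SVP in the gas phase, in electronic energy, between the separate, relaxed molecules of the two sides.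

B: And the forecast of that balance?

A: The blind forecast of 4.0 kcal/mol for the reaction energy in electronic energy between the separate, relaxed molecules of the two sides at ωB97M-V/def2-TZVP//B3LYP-D3(BJ)/def2-SVP in the gas phase was 14.4 kcal/mol too low.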